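How high is the barrier of the step `n1cc(Sc2nc3c(c(N4C[C@H](N)CC4)n2)c(Cl)c([nH]3)CC)cc2c1[nH][nH:9][c:7]2=[O:3].[OH2:8]>>[nH]1[n:9][c:7](c2c1ncc(Sc1nc3c(c(N4C[C@@H](CC4)N)n1)c(Cl)c(CC)[nH]3)c2)[OH:3].[OH2:8]`? The step is a proton shift from a nitrogen to the oxygen of the carbonyl group beside it, with water carrying the proton.

The substrate holds a five-membered ring with two neighbouring ring nitrogens, fused to a six-membered ring that has one ring nitrogen and carries the sulfur link to the rest of the molecule. N9 is one of the two neighbouring nitrogens. It carries H9 and is bonded to C7, and C7 carries O3 as a carbonyl oxygen. Beside N9 stands the second ring nitrogen, which bears its own hydrogen and keeps it in the product. The water contributes O8 with H8. On the product side, O3-H8 and H9-O8 are new bonds, while N9-H9 and H8-O8 are lost. C7-O3 becomes single, and N9-C7 gains double-bond character. The oxygen O8 gives up one hydrogen and takes up another, and the water on the product side carries the former H9 in place of H8.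

Three questions arise from these structures. At the transition state, is H9 nearer N9 or O8? Is H8 nearer O8 or O3? How far have the two heavy-atom bonds at C7 changed?

The bonds that break measure N9-H9 at 1.01 Å at the reactant end and H8-O8 at 0.98 Å at the path's reactant end. The bonds that form measure O3-H8 at 0.98 Å at the end of the path and H9-O8 at 0.97 Å at the product end of the path. Between their heavy atoms, the two hydrogens show 1.28 Å for O3-H8 and 1.24 Å for H9-O8 and 1.26 Å for N9-H9 and 1.17 Å for H8-O8 at the saddle.

The bond orders are of Wiberg's kind, computed with GFN2-xTB. The bonds that form carry an O3-H8 bond order of 0.35 in the transition structure and an H9-O8 bond order of 0.44. The bonds that break carry an N9-H9 bond order of 0.44 and an H8-O8 bond order of 0.50. The heavy-atom bonds carry an N9-C7 bond order of 1.38 and a C7-O3 bond order of 1.35.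

The energies remain. Values are gas-phase free energy (Grimme's treatment of low modes, 1 atm and 298 K), measured from the two partners' complex. The neural network potential OrbMol v2 produced both energies and geometries. The potential was built to copy ωB97M-V with def2-TZVPD. A small network taught on similar steps at the potential's target DFT level corrected the electronic energies. The computation gives an activation barrier of 15.1 kcal/mol. And where does the step finish? The step comes out with an energy change of -0.3 kcal/mol between the path's two minima, where the products remain together as one complex. The start is one located arrangement of the partners, in one conformer, which need not be the lowest. The correction enters the electronic energy only, and the thermal terms are the potential's own.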